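A: The bonds to be made and broken, in this reaction as drawn: `CO[C:7]1=[C:5](OC)[C@@H:8](c2ccco2)[C:2]1=O>>CO[C:7](/[C:5](OC)=[CH:8]\c1ccco1)=[C:2]=O`. C2-C8 breaks. C2-C7 rises to a double bond, C5-C8 rises to a double bond, and C7-C5 drops to a single bond.

B: Does any bond form between two atoms that are unbonded in the reactant?

A: None in the drawing. The ring has four members, C2, C7, C5 and C8, and it opens at C2-C8. As drawn, from left to right, this step is an electrocyclic ring opening of a cyclobutenone to a vinylketene.

B: What do the ring atoms carry?

A: C2 carries the carbonyl oxygen, C7 and C5 each carry a methoxy group, and C8 carries a hydrogen and the furan ring. In the product, C2 is doubly bonded to both C7 and its oxygen, and C8 is doubly bonded to C5.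

B: Where do the structures on this path come from?

A: The saddle point and the minima on both sides were optimised at B3LYP-D3(BJ)/def2-SVP in gas phase. Every other level is a single point on those geometries.

B: Then three questions stay open. How high is the saddle point above the ring? What does each single-point level do to that barrier? And what separates the two ends of the path?

A: For the numbers, energies are given in electronic energy at B3LYP-D3(BJ)/def2-SVP in the gas phase, unless something else is named, and a barrier is counted from the minimum at the reactant end of the path. Take the levels in turn, one functional with its two basis sets, then the remaining functional.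

B: Start with the opening pair.

A: Set against B3LYP-D3(BJ)/def2-SVP, M06-2X/6-311+G(d,p)//B3LYP-D3(BJ)/def2-SVP raises the barrier, counted from the minimum at the reactant end of the path, by 4.4 kcal/mol, both in electronic energy in the gas phase.

B: And with the second basis set?

A: Set against B3LYP-D3(BJ)/def2-SVP, M06-2X/def2-TZVP//B3LYP-D3(BJ)/def2-SVP raises the barrier, counted from the minimum at the reactant end of the path, by 4.0 kcal/mol, both in electronic energy in the gas phase.

B: The remaining level?

A: Set against B3LYP-D3(BJ)/def2-SVP, PBE0-D3(BJ)/def2-SVP//B3LYP-D3(BJ)/def2-SVP raises the barrier, counted from the minimum at the reactant end of the path, by 4.3 kcal/mol, both in electronic energy in the gas phase.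

B: Now the barriers themselves, in the same order, with the level of the geometry at the head.

A: On the geometries optimised at B3LYP-D3(BJ)/def2-SVP, the saddle point's and those of the minima on both sides, the barrier in electronic energy above the minimum at the reactant end of the path in the gas phase comes to 25.5 kcal/mol at B3LYP-D3(BJ)/def2-SVP, 29.9 kcal/mol at M06-2X/6-311+G(d,p), 29.5 kcal/mol at M06-2X/def2-TZVP and 29.8 kcal/mol at PBE0-D3(BJ)/def2-SVP.

B: What lies between the two ends of the path, level by level?

A: The opening entry is a 14.5 kcal/mol reaction energy in electronic energy between the minima at the two ends of the path at B3LYP-D3(BJ)/def2-SVP in the gas phase. Next comes a 16.5 kcal/mol reaction energy in electronic energy between the minima at the two ends of the path at M06-2X/6-311+G(d,p)//B3LYP-D3(BJ)/def2-SVP in the gas phase. The second basis set brings a 15.9 kcal/mol reaction energy in electronic energy between the minima at the two ends of the path at M06-2X/def2-TZVP//B3LYP-D3(BJ)/def2-SVP in the gas phase. The last entry is a 20.5 kcal/mol reaction energy in electronic energy between the minima at the two ends of the path at PBE0-D3(BJ)/def2-SVP//B3LYP-D3(BJ)/def2-SVP in the gas phase.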